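`O=[C:6]1[CH2:5]/[C:4](=C/OC(F)(F)F)[O:8]1`

Reading the groups off the drawing. C4 carries an exocyclic double bond to a carbon that holds one hydrogen and a trifluoromethoxy group, and it is also bonded to the ring oxygen O8 and to C5. The oxygen of that group is bonded to the alkene carbon, two bonds from C4. C5 is a plain methylene carbon with two hydrogens, and its two ring neighbours are C4 and C6. C6 is a carbonyl carbon: it has a double bond to an oxygen outside the ring and a single bond to O8. The ring of the reactant has four atoms, three carbons and one oxygen.

The step as drawn: `O=[C:6]1[CH2:5]/[C:4](=C/OC(F)(F)F)[O:8]1>>O=[C:6]=[O:8].FC(F)(F)OC=[C:4]=[CH2:5]`.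

The step drawn here, read from left to right, is a loss of carbon dioxide from a 4-alkylidene beta-lactone to an allene.

One molecule stands on the left and two on the right. Two bonds of the ring break, C5-C6 and O8-C4, and these two share no atom. The other two ring bonds stay in place: C5-C4 rises to a double bond, and C6-O8 rises to a double bond. The exocyclic double bond at C4 is drawn as a double bond on both sides. What is new on the right: C6 bears two double bonds to oxygen, one of them to O8, and C4 bears two double bonds to carbon, one of them to C5, which is now a methylene end. The trifluoromethoxy group and its hydrogen neighbour stand at the other end of the allene.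

Both barriers are electronic energies in the gas phase, counted from the reactant at its lowest located minimum, on geometries from B3LYP-D3(BJ)/def2-SVP. The barrier of this step: 54.5 kcal/mol at B3LYP-D3(BJ)/def2-SVP; 58.8 kcal/mol at ωB97M-V/def2-TZVP; the move, +4.3 kcal/mol. Eight of ten of the 39 steps of its class computed alike show a move between +3.2 kcal/mol and +4.4 kcal/mol, with a median of +3.8 kcal/mol: this step lies inside that span. Add the class's median to a barrier at B3LYP-D3(BJ)/def2-SVP: in eight of ten or more of these steps the sum lay within 0.6 kcal/mol of the barrier at ωB97M-V/def2-TZVP; on a next step of the class allow for as much. On this step itself 54.5 kcal/mol with the median added gives 58.3 kcal/mol, 0.5 kcal/mol from the 58.8 kcal/mol at ωB97M-V/def2-TZVP: within that allowance; with nothing added the two barriers lie 4.3 kcal/mol apart; this step is itself among the 39 steps counted.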